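`C[C:1](=[O:7])[N:5](CC#N)[SiH3:8]>>C/[C:1]([O:7][SiH3:8])=[N:5]\CC#N`

`CC[N:5]([SiH3:8])[C:1](C)=[O:7]>>CC/[N:5]=[C:1](\C)[O:7][SiH3:8]`

The two reactions shown share their class: either one, taken from left to right as drawn, is a 1,3-shift of a silyl group from nitrogen to oxygen.

Both reactions change bonds among the same four atoms: silicon Si8, nitrogen N5, carbon C1 and oxygen O7. On the left-hand side of the cyanomethyl member and of the ethyl member stands an acetamide with a silyl group on its nitrogen. On the right-hand side stands an isomer of that amide, with the silyl group on oxygen. Between the two sides, the Si8-O7 bond forms and the Si8-N5 bond breaks. N5-C1 rises to a double bond, and C1-O7 drops to a single bond. The one group that is changed is the other substituent on N5: a cyanomethyl group in the cyanomethyl member, an ethyl group in the ethyl member. On both sides that group sits right on N5, an atom whose bonds change, through a methylene carbon, and the cyano group of the cyanomethyl member stands on that methylene carbon.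

Lower means further towards the negative; at 1.0 kcal/mol or less apart, two reaction energies are too close to call; what is compared throughout is the electronic reaction energy at B3LYP-D3(BJ)/def2-SVP; the four numbers rest on the structures optimised in the gas phase; for both members the reaction energy is taken between the reactant and the product, each at its lowest located minimum, right-hand side less left-hand side.

The reaction energies in the gas phase are 4.7 kcal/mol (the cyanomethyl member) and 5.8 kcal/mol (the ethyl member): the cyanomethyl member is lower in reaction energy by 1.1 kcal/mol.

The cyanomethyl member's reaction energy in a conductor-like polarizable continuum model of acetonitrile amounts to 7.2 kcal/mol, the ethyl member's to 8.4 kcal/mol; the difference comes to 1.2 kcal/mol, and the lower value belongs to the cyanomethyl member.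

Run the ethyl member's reaction forwards and the cyanomethyl member's backwards, on paper: the energy of that exchange is the ethyl member's reaction energy less the cyanomethyl member's.

As the medium changes, the cyanomethyl member's reaction energy shifts by +2.5 kcal/mol, the ethyl member's by +2.6 kcal/mol: the difference goes from +1.1 kcal/mol to +1.2 kcal/mol, a change of 0.1 kcal/mol.

In this class, where 216 pairs of 160 reactions are counted, 0.4 kcal/mol is the median size of a difference's change, 2.0 kcal/mol that of a reaction energy's shift; in eight pairs out of ten the change is 0.6 kcal/mol or less; 95 pairs can be ranked in the gas phase, and in the conductor-like model of acetonitrile the ranking is unchanged in 68, reversed in none and lost, as too close, in 27; this pair is part of that count.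

Given a further pair from this class, carry the difference in the gas phase over unchanged; eight times out of ten the difference in the conductor-like model of acetonitrile lies within 0.6 kcal/mol of that; the ranking is kept in 68 of 95 ranked pairs; single reaction energies are shifted at least twice as much, 2.0 kcal/mol against 0.4 kcal/mol in the median; agreement between the two settings is counted; the accuracy of the continuum model is a separate matter.

For this pair the rule is off by 0.1 kcal/mol, a miss within the 0.6 kcal/mol that covers eight pairs in ten; the ranking is the same both times: the cyanomethyl member lies lower in the gas phase and in the conductor-like model of acetonitrile.

How often such an estimate holds was counted on some computed cases of the class; for further cases it may hold less often.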